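The structures come before anything else: `O=[N+]([O-])c1ccc([C:4]2=[CH:2][C@@:11]3(C(F)(F)F)[C:6](=O)[O:8][C@@H:10]2[CH:3]=[CH:5]3)cc1>>O=[C:6]=[O:8].O=[N+]([O-])c1ccc(-[c:4]2[cH:10][cH:3][cH:5][c:11](C(F)(F)F)[cH:2]2)cc1`.

The forecaster thought at once of the bridged lactone lying across the cyclohexadiene, and it reasoned that this bridge would leave as carbon dioxide. It expected the six-membered carbocycle left behind to become the new benzene ring of the biaryl.

The step drawn here, read from left to right, is a retro-Diels-Alder loss of carbon dioxide from the bicyclic adduct of a 2-pyrone and an alkyne.

What can be read off the drawing before anyone judges anything? C11 carries the trifluoromethyl group, and C4 carries the nitrophenyl ring. C6 is the carbonyl carbon of the bridge, joined to C11 and to O8, and O8 is joined to C10. The six-membered carbocycle runs through C4, C2, C11, C5, C3 and C10. Two bonds break, C11-C6 and C10-O8.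

The rest of the forecast went beyond the drawing. The forecaster reasoned that expelling so stable a small molecule and gaining a benzene ring would give a large driving force. It concluded that the transition state should be early and should look like the reactant. It argued that both breaking bonds would have to loosen before the new ring paid anything back, and it expected the cost of the barrier to lie in that loosening. The aryl group on C4 was thought to ease the barrier by conjugating with the developing ring. The forecaster reasoned that the trifluoromethyl group on C11 would weaken C11-C6. Both breaking bonds should be stretched beyond their normal lengths and should stop short of separation at the transition state.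

Each of these claims needs its own test. Does the path pause anywhere on the way? The path has a single stage.

How far, then, do the two bonds stretch? The carbon-carbon bond of the bridge runs from C11-C6 at 1.56 Å at the reactant end of the path to C11-C6 at 1.81 Å at the transition state. The forecast of 2.20 Å for C11-C6 came out 0.39 Å too long.

The carbon-oxygen bond of the bridge needs the same check. Its stretch runs from C10-O8 at 1.46 Å at the reactant end of the path to C10-O8 at 1.89 Å at the transition state. The forecast of 2.05 Å for C10-O8 came out 0.16 Å too long.

What does the crossing cost, and what lies at the far end of it? Barriers are counted from the reactant at its lowest located minimum; unless something else is named they are given in free energy (harmonic, 1 M), in the gas phase, at ωB97M-V/def2-TZVP//B3LYP-D3(BJ)/def2-SVP. Between the two ends of the step stands a reaction energy of -58.1 kcal/mol in free energy (harmonic, 1 M) between the separate, relaxed molecules of the two sides at ωB97M-V/def2-TZVP//B3LYP-D3(BJ)/def2-SVP in the gas phase.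

Before trusting any height, one has to ask whether the surrounding medium moves it. Going from the gas phase to the SMD (solvation model based on density) continuum model of acetonitrile at B3LYP-D3(BJ)/def2-SVP, in electronic energy, moves the barrier, counted from the reactant at its lowest located minimum, by 0.9 kcal/mol, which counts as about the same. Going from the gas phase to the SMD (solvation model based on density) continuum model of toluene at B3LYP-D3(BJ)/def2-SVP, in electronic energy, moves the barrier, counted from the reactant at its lowest located minimum, by 0.4 kcal/mol, which counts as about the same.

And how much does the height depend on the method chosen? The barrier in free energy (harmonic, 1 M) above the reactant at its lowest located minimum in the gas phase, always with the saddle point and the minima on both sides as optimised at B3LYP-D3(BJ)/def2-SVP, comes to 13.7 kcal/mol at B3LYP-D3(BJ)/def2-SVP, 12.0 kcal/mol at B3LYP-D3(BJ)/def2-TZVP, 17.4 kcal/mol at PBE0-D3(BJ)/def2-SVP, 19.0 kcal/mol at ωB97X-D/def2-SVP and 18.4 kcal/mol at ωB97M-V/def2-TZVP. The blind forecast of 27.0 kcal/mol for the barrier in free energy (harmonic, 1 M) above the reactant at its lowest located minimum at ωB97M-V/def2-TZVP//B3LYP-D3(BJ)/def2-SVP in the gas phase came out 8.6 kcal/mol too high.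

That leaves the look of the saddle point: how far have the bonds come there? By bond order is meant the Wiberg bond order in the IAO basis, by charge the IAO charge, at B3LYP-D3(BJ)/def2-SVP. The bond order of C11-C6 at the transition state, 0.58, is larger than that of C10-O8, 0.47. Around the carbocycle, the two bonds drawn double carry a bond order of 1.71 for C5-C3 at the transition state and a bond order of 1.64 for C2-C4. The ring bonds at C10 carry a bond order of 1.17 for C3-C10 and a bond order of 1.12 for C10-C4. Those at C11 carry a bond order of 1.09 for C11-C5 and a bond order of 1.10 for C11-C2. On the bridge, the carbonyl side carries a bond order of 1.42 for O8-C6.

What of the charges on the bridge atoms? The oxygen has a charge of -0.32 e on O8 at the reactant end of the path and a charge of -0.38 e on O8 at the transition state. The carbonyl carbon has a charge of 0.52 e on C6 at the reactant end of the path and a charge of 0.53 e on C6 at the transition state.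

The remaining question is how much of the whole change has happened at the saddle point. C11-C6 has covered 33% of the way to its product bond order, and C10-O8 has covered 48% of the way to its product bond order. The two breaking bonds have made 41% of their change in bond order on average. The blind forecast that the transition state would be early does not hold: the transition state is central.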